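`C[C-:5](O)/[NH+:8]=[CH:1]\N.C[CH3:4]`

A methyl group and a hydroxyl group sit on C5, and an amino group sits on C1, in the reaction drawn as `C[C-:5](O)/[NH+:8]=[CH:1]\N.C[CH3:4]>>C[C:5](O)([NH:8][CH2:1]N)[CH2:4]C`. What changes in this step is this: a carbon-carbon bond forms, a carbon-hydrogen bond forms, a carbon-hydrogen bond breaks and a carbon-nitrogen double bond becomes a single bond; the class of this step holds steps that start from two molecules, taken from a public data set and computed anew, that share one pattern of such changes with it. The sorting looks at the changing bonds and at which of them share an atom, at nothing beyond in the molecules; the members hold up to 10 non-hydrogen atoms.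

What are the two molecules? The charged one is an open chain in which C5 bears the formal negative charge and N8 the formal positive charge. N8 carries one hydrogen and is joined to C5 by a single bond and to C1 by a double bond. C1 carries one hydrogen beside its amino group. The partner is ethane, a neutral molecule with no groups other than its two methyl ends. C4 is the carbon of one of those ends, and H4 is one of its three hydrogens.

Which bonds change between these atoms? Two bonds form and one breaks. C5-C4 forms and joins the two molecules. C4-H4 breaks and C1-H4 forms, so H4 ends up on C1. C1-N8 drops to a single bond.

What is new in the product? Both formal charges are gone. C5 is a quaternary carbon that now bears an ethyl group through C4. N8 is a neutral amine nitrogen, and C1 is a methylene carbon between N8 and the amino group.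

Counted from the separated molecules: electronic energies, gas phase, geometries from B3LYP-D3(BJ)/def2-SVP throughout.

Between B3LYP/def2-SVP and B3LYP-D3(BJ)/def2-SVP this step's barrier moves by -6.3 kcal/mol: from 36.4 kcal/mol to 30.1 kcal/mol. The class's own record, 78 steps computed alike: a median move of -5.6 kcal/mol, eight of ten from -7.5 kcal/mol to -4.2 kcal/mol: this step lies inside that span. An estimate for a next step of the class computed alike: its barrier at B3LYP/def2-SVP and the class's median on top, 1.9 kcal/mol either way, for the barrier at B3LYP-D3(BJ)/def2-SVP; eight of ten or more of the counted steps bear that out. With nothing added this step's barrier at B3LYP/def2-SVP lies 6.3 kcal/mol from the one at B3LYP-D3(BJ)/def2-SVP; the class's median brings it to 30.8 kcal/mol, which is 0.7 kcal/mol off: within the allowance. This step is itself among the 78 steps counted.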